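Seeing `C[N:9]([C:3](C1CC1)=[O:6])[Si:5](C)(C)C>>C/[N:9]=[C:3](\C1CC1)[O:6][Si:5](C)(C)C`, the forecaster reasoned that the silicon would have to reach from N9 across C3 to O6 and sit partly bound to both ends at the transition state. The step drawn here, read from left to right, is a 1,3-shift of a silyl group from nitrogen to oxygen. In the drawn reactant the silicon carries three methyl groups and sits on N9, which also bears a methyl group, while C3 carries the cyclopropyl ring and is double-bonded to O6. In the drawn product the silicon sits on O6. Si5-N9 breaks and Si5-O6 forms in the same step, N9-C3 rises to a double bond and C3-O6 drops to a single bond.

The forecaster pictured a silicon that would expand its coordination and take up nitrogen and oxygen at two opposite positions, each at a stretched distance, but was mistaken about the positions, since the short bridge through C3 allows only adjacent ones. The forecaster argued that the nitrogen lone pair would push electron density onto O6 and make that oxygen a good attacker on silicon. The forecaster judged Si5-N9 to be the weaker and longer of the two bonds to silicon, so that leaving nitrogen would cost little. The forecaster reasoned that closing the bridge and stretching a bond to silicon would be the two costs of the climb. The forecaster assumed that reactant and product would be of comparable stability, so the transition state should lie near the middle of the path. Si5-O6 was expected to be a touch shorter than Si5-N9 at that point.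

A synthetic chemist wants three plain things from all this: how high is the climb, how long are the two bonds to silicon at the top, and where on the path does the top sit?

For the energies, the level is ωB97X-D/def2-TZVP//B3LYP-D3(BJ)/def2-SVP in the gas phase and the energies are given in electronic energy, unless something else is named; a barrier is counted from the minimum at the reactant end of the path. Start and finish are set apart by a 4.1 kcal/mol reaction energy in electronic energy between the minima at the two ends of the path at ωB97X-D/def2-TZVP//B3LYP-D3(BJ)/def2-SVP in the gas phase. At this level they lie further apart than the forecaster's guess of comparable stability suggested. The climb itself comes out as a 16.7 kcal/mol barrier in electronic energy above the minimum at the reactant end of the path at ωB97X-D/def2-TZVP//B3LYP-D3(BJ)/def2-SVP in the gas phase. The blind forecast of 24.0 kcal/mol for the barrier in electronic energy above the minimum at the reactant end of the path at ωB97X-D/def2-TZVP//B3LYP-D3(BJ)/def2-SVP in the gas phase lies 7.3 kcal/mol over the calculated value.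

Now take the bond that has to go. The path starts from Si5-N9 measuring 1.82 Å at the reactant end of the path. The path then passes through Si5-N9 measuring 2.05 Å at the transition state. The forecast of 2.08 Å for Si5-N9 is 0.03 Å longer than the calculated value and counts as a hit.

Next comes the bond that has to be made. The other arm of the bridge shows Si5-O6 measuring 1.98 Å. The forecast of 2.00 Å for Si5-O6 is 0.02 Å longer than the calculated value and counts as a hit. The path ends with Si5-O6 measuring 1.72 Å at the product end of the path.

Distances are one way to look at the top of the climb, and the electrons give another. For that second view, by bond order is meant the Wiberg bond order in the IAO basis, by charge the IAO charge, at B3LYP-D3(BJ)/def2-SVP. Silicon is held by Si5-O6 with a bond order of 0.42 at the transition state and Si5-N9 with a bond order of 0.45. The bridge between the two ends has N9-C3 with a bond order of 1.52 and C3-O6 with a bond order of 1.28. Silicon itself starts with 1.20 e on Si5 at the reactant end of the path and then carries 1.21 e on Si5 at the transition state. Nitrogen starts with -0.43 e on N9 at the reactant end of the path and then carries -0.36 e on N9 at the transition state.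

How far along is the shift at the top? Si5-O6 stands at 57% of its change in bond order, and Si5-N9 stands at 43% of its change in bond order. On average the two forming and breaking bonds stand at 50% of their change in bond order, with a synchronicity of 0.86 at the transition state. The blind forecast that the transition state would be central holds: the saddle point is central.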